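Which groups sit on the reacting atoms in `C[BH-:3](C)[O+:4]=[C:5](C)C1CCC1>>C[B:3](C)[O:4][C@@H:5](C)C1CCC1`? Two methyl groups stand on boron B3, and a methyl group and a cyclobutyl group stand on carbon C5.

As drawn, from left to right, this step is a hydride shift from boron to carbon in the Lewis adduct of a borane and a carbonyl compound.

What is the molecule on the left? It is one species, the adduct, with oxygen O4 joined to B3 by a single bond and to C5 by a double bond. H3 is bonded to B3. The drawing gives B3 a formal negative charge and O4 a formal positive charge, and the molecule as a whole is neutral.

What is the molecule on the right? It is again one species, and its drawing carries no formal charges. O4 stands between B3 and C5, with a single bond to each. B3 has three bonds, and the former H3 is bonded to C5.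

Which bonds are new and which are gone? H3-C5 forms, and it is the one new bond of the drawing. B3-H3 breaks, and it is the one bond lost. C5-O4 drops to a single bond.

What does the new bond make of C5? On the product side C5 carries four different groups, and the drawing gives it one configuration.

The class is one in which one molecule becomes another; the level is B3LYP-D3(BJ)/def2-SVP in the gas phase, for geometries and harmonic frequencies too; for both reaction energies the reactant side's energy is taken off the product side's: a difference between the reactant and the product, each at its lowest located minimum. The correction of this step is +2.4 kcal/mol: its reaction energy is -39.8 kcal/mol in electronic energy and -37.4 kcal/mol with zero-point energy. The correction is a change in zero-point energy, the energy that every vibration keeps even at absolute zero: as many molecules leave as entered, and what changes is how stiff the vibrations are. Whatever the class, over 14,077 computed steps in which one molecule becomes another, the largest with 26 non-hydrogen atoms, the correction has a median of 0.0 kcal/mol, and four in five lie between -0.9 kcal/mol and +1.8 kcal/mol; so a step of no known class is estimated by its electronic reaction energy unchanged, with 1.8 kcal/mol as the margin. For the 253 steps counted in this class alone the correction has a median of +2.6 kcal/mol and spans +2.1 kcal/mol to +2.8 kcal/mol in four cases of five; this step lies inside that range. To estimate the reaction energy with zero-point energy of a further step of this class, add 2.6 kcal/mol to its electronic reaction energy and allow 0.5 kcal/mol (how far that range reaches from its median); a margin here is on the correction alone, not on the reaction energy's own accuracy. On this step the coarser rule adds nothing: -39.8 kcal/mol against -37.4 kcal/mol computed, 2.4 kcal/mol apart, outside the coarser rule's margin of 1.8 kcal/mol. The class's rule, worked likewise: -39.8 kcal/mol plus 2.6 kcal/mol gives -37.2 kcal/mol, 0.2 kcal/mol from the computed -37.4 kcal/mol, inside the class's margin of 0.5 kcal/mol; the nearer estimate is the class's.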